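`CC(=O)[N-:8][N+:1](C)=[CH2:7].CS[C:2]#[CH:4]`

An acetyl group sits on N8 and a methyl group on N1 of the one molecule, and a methylthio group sits on C2 of the other: `CC(=O)[N-:8][N+:1](C)=[CH2:7].CS[C:2]#[CH:4]>>CS[C:2]1=[CH:4][N:8](C(C)=O)[N:1](C)[CH2:7]1`. The step drawn here, read from left to right, is a 1,3-dipolar cycloaddition of an azomethine imine to an alkyne. In the azomethine imine, N1 carries the formal positive charge and a double bond to C7, a methylene end with two hydrogens. N8, bonded to N1, carries the formal negative charge. The alkyne is terminal: C4 bears one hydrogen, and C4 and C2 share the triple bond. C7-C2 forms, joining the methylene end to the carbon that bears the sulfur. N8-C4 forms, joining the acetyl-bearing nitrogen to the carbon that bears the hydrogen. C7-N1 drops to a single bond, and C2-C4 is a double bond in the product. The product is a neutral five-membered ring of C2, C4, N8, N1 and C7, with no formal charge on either nitrogen. A barrier is counted from the separated molecules; one level serves throughout, B3LYP-D3(BJ)/def2-SVP, and the energies are electronic; the geometries are those optimised in the gas phase, and a solvent model enters by single-point energies on them. This step's barrier is 7.7 kcal/mol in a conductor-like polarizable continuum model of acetonitrile and 6.5 kcal/mol in the SMD (solvation model based on density) continuum model of acetonitrile: the change of model shifts the barrier by -1.2 kcal/mol. Taking the 207 counted steps of the class together, the barrier shifts by a median of -0.7 kcal/mol, in eight of ten steps by -1.3 kcal/mol to -0.3 kcal/mol; this step is one of the counted; it lies within that span. Should a further step of the class come up, take 0.7 kcal/mol off the value in the conductor-like model of acetonitrile, and the result estimates that step's barrier in the SMD model of acetonitrile, the margin being 0.6 kcal/mol, the span's greatest distance from the median; the margin is as wide as the shift scatters in the class and says nothing of a model's accuracy; with 0.6 kcal/mol of margin on 0.7 kcal/mol, eight cases of ten share the sign of the shift, while its size runs from -1.3 kcal/mol to -0.3 kcal/mol. This step's barrier by the rule is 7.7 kcal/mol less 0.7 kcal/mol, which is 7.0 kcal/mol; in the SMD model of acetonitrile the calculation finds 6.5 kcal/mol, so that 0.5 kcal/mol lies between the two, inside the margin; without the 0.7 kcal/mol of the rule the gap is 1.2 kcal/mol.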